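Take this reaction and read the groups on and next to its reacting atoms: `N=[C:7]=[CH2:9].[H]/N=C(\C)[CH:4](C)[NH2:6]>>[H]/N=[CH:7]/[CH3:9].[H]/N=C(C)/[C:4](C)=[N:6]\[H]`. In this step two carbon-hydrogen bonds form, a carbon-hydrogen bond breaks, a hydrogen-nitrogen bond breaks, a carbon-nitrogen single bond becomes a double bond and a carbon-carbon double bond becomes a single bond; the steps of its class, steps that start from two molecules, taken from a public data set and computed anew, all share this pattern of bonds between the same elements. The sorting looks at the changing bonds and at which of them share an atom, at nothing beyond in the molecules; the members hold up to 10 non-hydrogen atoms.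

What are the two molecules? One is the parent ketenimine: C7 stands in the middle of a cumulated chain, double-bonded to the methylene carbon C9 on one side and to a nitrogen with one hydrogen on the other. The other is an amine with an imine group next to it. What does C4 carry? A methyl group, the hydrogen H4, the amino nitrogen N6 and an imine carbon that bears a methyl group of its own. And N6? It holds H6 and a second hydrogen. Now, which bonds change? C7-H4 and C9-H6 form, while C4-H4 and N6-H6 break. C4-N6 rises to a double bond, and C9-C7 drops to a single bond. At the saddle point the reacting atoms form a ring of six atoms, running C4, H4, C7, C9, H6, N6. What comes out? C7 now bears the former H4 in an ethanimine, whose C9 has become a methyl group, and a diimine carries the new double bond C4-N6, with one hydrogen on N6.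

Counted from the separated molecules: electronic energies, gas phase, geometries from B3LYP-D3(BJ)/def2-SVP throughout. -5.7 kcal/mol: by so much this step's barrier moves from B3LYP/def2-SVP, 42.4 kcal/mol, to B3LYP-D3(BJ)/def2-SVP, 36.7 kcal/mol. Its class, 62 steps computed alike, has a median of -5.6 kcal/mol for that change, with eight of ten from -6.9 kcal/mol to -4.6 kcal/mol: this step lies inside that span. An estimate for a next step of the class computed alike: its barrier at B3LYP/def2-SVP and the class's median on top, 1.3 kcal/mol either way, for the barrier at B3LYP-D3(BJ)/def2-SVP; eight of ten or more of the counted steps bear that out. Left as it stands, this step's 42.4 kcal/mol at B3LYP/def2-SVP lies 5.7 kcal/mol from its barrier at B3LYP-D3(BJ)/def2-SVP; the class's median added gives a sum of 36.8 kcal/mol, 0.1 kcal/mol away: within the allowance. This step belongs to the 62 steps counted.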